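`CC(=O)OC[C:2]1=[CH:5][CH:7]=[CH:6][C@@H:8]1[SiH3:3]>>CC(=O)OC[C:2]1([SiH3:3])[CH:5]=[CH:7][CH:6]=[CH:8]1`

`CO[C:2]1=[CH:5][CH:7]=[CH:6][C@@H:8]1[SiH3:3]>>CO[C:2]1([SiH3:3])[CH:5]=[CH:7][CH:6]=[CH:8]1`

Each of the two reactions drawn here, read from left to right, is a [1,5]-sigmatropic shift of a silyl group around a cyclopentadiene ring.

Both reactions start from a cyclopentadiene ring of five carbon atoms with a silyl group on its one saturated carbon. In the acetoxymethyl member and the methoxy member alike, the ring runs C2, C5, C7, C6, C8 and back to C2, and in each reactant C8 holds Si3 and a hydrogen. The bond Si3-C2 forms and the bond Si3-C8 breaks. Within the ring, C2-C5 drops to a single bond, C7-C6 drops to a single bond, C5-C7 rises to a double bond and C8-C6 rises to a double bond. The one group that differs sits on C2, the atom that gains the bond to Si3. The acetoxymethyl member has a methylene carbon on C2, and that carbon holds the oxygen of an acetate ester; the methoxy member has an oxygen bonded directly to C2, and that oxygen carries a methyl group. Each product is a cyclopentadiene whose saturated ring carbon, C2, holds both the silyl group and the varied group, while C8 keeps its hydrogen as a doubly bonded ring carbon.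

Both media use one set of geometries, optimised in the gas phase; the barriers are given in electronic energy, all of them at B3LYP-D3(BJ)/def2-SVP; which barrier is the lower is said only for gaps over 1.0 kcal/mol; for either member a barrier is the height above the reactant at its lowest located minimum.

The acetoxymethyl member comes to a barrier of 16.6 kcal/mol in the gas phase, the methoxy member to one of 20.9 kcal/mol: the two lie 4.3 kcal/mol apart, and the acetoxymethyl member has the lower barrier.

In a conductor-like polarizable continuum model of acetonitrile the calculation gives 16.5 kcal/mol for the acetoxymethyl member and 20.9 kcal/mol for the methoxy member, a gap of 4.4 kcal/mol with the acetoxymethyl member as the lower.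

The acetoxymethyl member's barrier moves by -0.1 kcal/mol from the gas phase to the conductor-like model of acetonitrile, the methoxy member's by 0.0 kcal/mol; the gap between the two, counted as the methoxy member's barrier less the acetoxymethyl member's, changes from +4.3 kcal/mol to +4.4 kcal/mol, by 0.1 kcal/mol.

Taking the counted pairs of the class together, 132 pairs of 107 reactions, barriers move by 0.1 kcal/mol in the median, gaps by 0.2 kcal/mol, each taken without its sign; in eight of ten pairs the gap moves by 0.5 kcal/mol at most; 98 of the pairs have a gap that is called in the gas phase: in the conductor-like model of acetonitrile the order is kept in 95 of these, turned round in none and too close to call in 3; this pair is among those counted.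

Should a further pair of this class come up, the gap in the gas phase carries over to the conductor-like model of acetonitrile as it is, within 0.5 kcal/mol in eight cases of ten; a barrier by itself moves by 0.1 kcal/mol in the median, no further than a gap (0.2 kcal/mol); what is counted is what the change of medium does to a pair's gap, not the error of the continuum model.

The gap of this pair moves by 0.1 kcal/mol, which lies within the 0.5 kcal/mol that covers eight cases of ten; the acetoxymethyl member has the lower barrier in the gas phase and in the conductor-like model of acetonitrile alike: the order holds.

How often such an estimate holds was counted on some computed cases of the class; for further cases it may hold less often.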